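A forecaster given only the structures, the bonds that change, the level and the medium could see which atoms take part, but could see no number from the calculation. The reaction as drawn is `Brc1ccc[n:8]c1.C[C:9]1(C(F)(F)F)[O:5][O:7]1>>Brc1ccc[n+:8]([O-:5])c1.C[C:9](C(F)(F)F)=[O:7]`. The step drawn here, read from left to right, is an oxidation of a pyridine at nitrogen to its N-oxide by a dioxirane. Partner A is `Brc1ccc[n:8]c1`, which bears N8, and partner B is `C[C:9]1(C(F)(F)F)[O:5][O:7]1`, which bears O5, O7 and C9. Partner B is a three-membered ring of C9, O5 and O7, and C9 also carries a methyl group and a trifluoromethyl group. Partner A is a six-membered ring that holds N8, with a bromine on a ring carbon meta to N8. In the products O5 is bonded to N8, and C9 keeps O7. N8-O5 forms, O5-O7 and O5-C9 break, and O7-C9 rises to a double bond.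

The forecaster pictured N8 attacking O5 along the axis of the oxygen-oxygen bond. It reasoned that the trifluoromethyl group on C9 would make the dioxirane a more eager oxidant and would keep the barrier down. The forecaster argued that the bromine would dull the nucleophilicity of N8 somewhat and would push the barrier up a little. The forecaster thought that the main cost in free energy would be the lost translational and rotational freedom of two molecules brought together. The forecaster reasoned that a strong oxidant and a decent nucleophile would pull the transition state forward, and that three bond changes at once would spread it toward the middle. The forecaster concluded that the transition state would be central. N8-O5 should still be long at that point, and O5-C9 should have stretched only moderately from its ring value. The forecaster guessed one figure for the free-energy barrier and one length for each of these two bonds.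

The optimised saddle point has a single imaginary frequency of 394i cm-1. In the ring of partner B the calculation starts from O5-C9 measuring 1.37 Å at the reactant end of the path and arrives at O5-C9 measuring 1.45 Å at the transition state. The forecast of 1.60 Å for O5-C9 came out 0.15 Å too long, which counts as a hit. The bond being made shows N8-O5 measuring 1.27 Å at the product end of the path and N8-O5 measuring 1.79 Å at the transition state. The forecast of 2.05 Å for N8-O5 came out 0.26 Å too long. Between the two oxygens the structures have O5-O7 measuring 1.50 Å at the reactant end of the path and O5-O7 measuring 1.94 Å at the transition state. The motion across the saddle point involves all three of these bonds, and of the stretching of the three forming and breaking bonds in the imaginary mode, N8-O5 makes up 50%.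

The energies come next. Energies are given in free energy (low modes after Grimme, 1 atm) at ωB97X-D/def2-TZVP//B3LYP-D3(BJ)/def2-SVP in the gas phase and a barrier is counted from the separated molecules, unless something else is named. The overall step carries a -31.0 kcal/mol reaction energy between the separate, relaxed molecules of the two sides, in free energy (low modes after Grimme, 1 atm) at ωB97X-D/def2-TZVP//B3LYP-D3(BJ)/def2-SVP in the gas phase. The climb to the saddle point can be split between the two molecules: the 1.6 kcal/mol of electronic energy to distort partner A, the 31.2 kcal/mol of electronic energy to distort partner B and the electronic interaction energy of -29.4 kcal/mol between them add up to the barrier of 3.4 kcal/mol in electronic energy above the separated molecules at B3LYP-D3(BJ)/def2-SVP in the gas phase. Across the functionals and basis sets, the barrier in free energy (low modes after Grimme, 1 atm) above the separated molecules in the gas phase, always with the saddle point and the minima on both sides as optimised at B3LYP-D3(BJ)/def2-SVP, comes to 17.0 kcal/mol at B3LYP-D3(BJ)/def2-SVP, 23.0 kcal/mol at B3LYP/6-31G(d), 18.8 kcal/mol at B3LYP-D3(BJ)/def2-TZVP, 23.5 kcal/mol at PBE0-D3(BJ)/def2-TZVP and 27.7 kcal/mol at ωB97X-D/def2-TZVP. The blind forecast of 19.0 kcal/mol for the barrier in free energy (low modes after Grimme, 1 atm) above the separated molecules at ωB97X-D/def2-TZVP//B3LYP-D3(BJ)/def2-SVP in the gas phase came out 8.7 kcal/mol too low.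

Turning to the orbitals, the gap from the HOMO of partner B to the LUMO of partner A at B3LYP-D3(BJ)/def2-SVP, 7.0 eV, is larger than the gap from the HOMO of partner A to the LUMO of partner B at B3LYP-D3(BJ)/def2-SVP, 5.7 eV. The electron flow between the partners can then be followed directly. By bond order is meant the Wiberg bond order in the IAO basis, by charge the IAO charge, at B3LYP-D3(BJ)/def2-SVP. In the calculation, partner A has given up 0.49 e of charge at the transition state, and partner B has taken up 0.49 e of charge at the transition state. On N8 the path runs from a charge of -0.27 e on N8 at the reactant end of the path to a charge of 0.00 e on N8 at the transition state. On O7 it runs from a charge of -0.23 e on O7 at the reactant end of the path to a charge of -0.48 e on O7 at the transition state.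

What remains is the position of the saddle point along the path. The bonds there show a bond order of 0.51 for N8-O5, a bond order of 0.44 for O5-O7 and a bond order of 0.83 for O5-C9. Beside them stands a bond order of 1.15 for O7-C9. N8-O5 has made 40% of its change in bond order, and O5-O7 has made 55% of its change in bond order. O5-C9 has made 13% of its change in bond order. The three forming and breaking bonds have made 36% of their change in bond order on average. The blind forecast that the transition state would be central does not hold: the saddle point is early.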